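The step as drawn is `C/[N+:10]([CH2-:4])=[CH:3]/[C:7](C)=[O:6].C[C:8]#[C:2]CO>>C[N:10]1[CH2:4][C:2](CO)=[C:8](C)[C@H:3]1[C:7](C)=[O:6]`. On the left stands a chain of three atoms, C4, N10 and C3, with a formal positive charge on N10 and a formal negative charge on C4. N10 also carries a methyl group, C4 is a methylene end, and C3 bears one hydrogen and an acetyl group, built from C7, O6 and a methyl group. The second molecule is an alkyne: C8 carries a methyl group and C2 a hydroxymethyl group.

Which bonds must form? Read from the product, the new ones are C3-C8 and C4-C2, so two bonds form and a five-membered ring closes through N10, C4, C2, C8 and C3. The carbon-carbon link C8-C2, triple in the alkyne, stands as a ring double bond in the product, and the C3-N10 double bond becomes a single bond. The acetyl group stays on C3. As drawn, from left to right, this step is a 1,3-dipolar cycloaddition of an azomethine ylide to an alkyne.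

Where does the energy come from? The saddle point and the minima on both sides were optimised at B3LYP-D3(BJ)/def2-SVP, and the transition state found there has the acetyl carbonyl group s-cis to the reacting C3-N10 double bond. Every other level below is a single point on those geometries. The setting, unless another is named: electronic energy, B3LYP-D3(BJ)/def2-SVP, the gas phase, with a barrier measured from the separated molecules.

How high is the barrier, what is the reaction energy, and how far do these numbers differ from level to level? Start at the geometry's own level, where the calculation finds a 2.2 kcal/mol barrier at B3LYP-D3(BJ)/def2-SVP in the gas phase, in electronic energy, above the separated molecules. Beside it stands a -68.5 kcal/mol reaction energy at B3LYP-D3(BJ)/def2-SVP in the gas phase, in electronic energy, between the separate, relaxed molecules of the two sides.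

What does PBE0-D3(BJ)/def2-SVP make of the same structures? This level shares its basis set with the geometry's own. The climb comes out as a 1.3 kcal/mol barrier at PBE0-D3(BJ)/def2-SVP//B3LYP-D3(BJ)/def2-SVP in the gas phase, in electronic energy, above the separated molecules. A second starting point exists as well, and from it the climb is a 15.2 kcal/mol barrier at PBE0-D3(BJ)/def2-SVP//B3LYP-D3(BJ)/def2-SVP in the gas phase, in electronic energy, above the complex of the two partners. Keep basis-set superposition in mind: with a double-zeta basis, partners that sit close use each other's basis functions, so the complex and the saddle point both come out a few kcal/mol too low relative to the separated molecules.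

How far apart do these two levels stand, and what of the whole step? In electronic energy in the gas phase, the change from B3LYP-D3(BJ)/def2-SVP to PBE0-D3(BJ)/def2-SVP//B3LYP-D3(BJ)/def2-SVP moves the barrier, counted from the separated molecules, by 0.9 kcal/mol: the two values count as about the same. For the step from end to end the calculation has a -78.0 kcal/mol reaction energy at PBE0-D3(BJ)/def2-SVP//B3LYP-D3(BJ)/def2-SVP in the gas phase, in electronic energy, between the separate, relaxed molecules of the two sides.

Next comes PBE0-D3(BJ)/def2-TZVP, where the basis set differs from that of the level before. The climb now stands at a 5.0 kcal/mol barrier at PBE0-D3(BJ)/def2-TZVP//B3LYP-D3(BJ)/def2-SVP in the gas phase, in electronic energy, above the separated molecules. For the whole step there is a -71.3 kcal/mol reaction energy at PBE0-D3(BJ)/def2-TZVP//B3LYP-D3(BJ)/def2-SVP in the gas phase, in electronic energy, between the separate, relaxed molecules of the two sides. In electronic energy in the gas phase, the change from B3LYP-D3(BJ)/def2-SVP to PBE0-D3(BJ)/def2-TZVP//B3LYP-D3(BJ)/def2-SVP raises the barrier, counted from the separated molecules, by 2.8 kcal/mol.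

One question remains: what does ωB97M-V/def2-TZVP give, with another functional on that basis set? Here the climb is a 6.7 kcal/mol barrier at ωB97M-V/def2-TZVP//B3LYP-D3(BJ)/def2-SVP in the gas phase, in electronic energy, above the separated molecules. The whole step carries a -71.3 kcal/mol reaction energy at ωB97M-V/def2-TZVP//B3LYP-D3(BJ)/def2-SVP in the gas phase, in electronic energy, between the separate, relaxed molecules of the two sides. In electronic energy in the gas phase, the change from B3LYP-D3(BJ)/def2-SVP to ωB97M-V/def2-TZVP//B3LYP-D3(BJ)/def2-SVP raises the barrier, counted from the separated molecules, by 4.5 kcal/mol.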